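I begin with the bonds to make and to break, and I read them off the drawing: `C/[N+:9]([O-:3])=[CH:5]/c1ccc(Cl)cc1.COC[C:2]#[CH:1]>>COC[C:2]1=[CH:1][O:3][N:9](C)[C@@H:5]1c1ccc(Cl)cc1`. Two bonds form: C5-C2 and O3-C1. No bond is drawn as breaking. C5-N9 drops to a single bond. C2-C1 goes from triple to double. The step drawn here, read from left to right, is a 1,3-dipolar cycloaddition of a nitrone to an alkyne.

Now the atoms, one by one. C5 is the carbon of the carbon-nitrogen double bond, and it carries one hydrogen and the chlorophenyl ring. N9 carries the methyl group and a formal plus charge. O3 is bonded to N9 and carries a formal minus charge. C1 is the alkyne end, with its hydrogen. C2 is the inner alkyne carbon, and it carries the methoxymethyl chain.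

I join C5 to C2 and O3 to C1. Then I walk round the ring in the drawn product: C5, N9, O3, C1, C2, back to C5. That makes five atoms. The formal charges on N9 and O3 are gone there. C2-C1 stays in the ring as its only double bond. N9 keeps the methyl group, and C2 keeps its chain. C5 is a stereocentre in the drawing.

That is all the drawing gives me. What it leaves open is the height of the barrier and the place of the transition state on the path. I take these in turn, and I fix my conventions now. Unless the sentence names something else, read every energy as electronic energy at B3LYP-D3(BJ)/def2-SVP in the gas phase and every barrier as measured from the complex of the two partners. The bond orders are of Wiberg's kind, in the IAO basis.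

I start at the reactant end, with my eye on the pairs C5, C2 and O3, C1. Where do those atoms stand near the start of the stretch? At 3% of the stretch of the path in which the bonds change, the electronic energy at B3LYP-D3(BJ)/def2-SVP in the gas phase is 8.0 kcal/mol above the complex of the two partners, with C5-C2 at 2.65 Å (bond order 0.05), O3-C1 at 2.42 Å (0.08). Along the path the bonds change in one stage.

How high is the barrier? The calculation gives a barrier that comes to 17.6 kcal/mol above the complex of the two partners, in electronic energy at B3LYP-D3(BJ)/def2-SVP in the gas phase. Beside it stands a barrier that comes to 20.1 kcal/mol above the complex of the two partners, in electronic energy at ωB97M-V/def2-TZVP//B3LYP-D3(BJ)/def2-SVP in the gas phase.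

Where does the transition state lie? 41% of the stretch of the path in which the bonds change lies before the transition state. How far have the two forming bonds come there? The two forming bonds have made 33% of their change in bond order at the transition state, on average: by that measure (under 40% early, over 60% late) it is early; where it lies on the way, in per cent of the stretch, is another measure.

I look once more at C5-C2 and O3-C1 there. At 41% of the stretch of the path in which the bonds change, the electronic energy at B3LYP-D3(BJ)/def2-SVP in the gas phase is 17.6 kcal/mol above the complex of the two partners, with C5-C2 at 2.21 Å (bond order 0.32), O3-C1 at 2.02 Å (0.37). And then, the path goes on beyond the point at 41% of that stretch: the energy there is still 55.3 kcal/mol above the minimum at the product end of the path. The calculation finds a -37.7 kcal/mol reaction energy between the minima at the two ends of the path, in electronic energy at B3LYP-D3(BJ)/def2-SVP in the gas phase.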